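`CC(C)[C:4](C)=[C:1]=O.CC[CH:7]=[O:6]>>CC[C@@H:7]1[C@:4](C)(C(C)C)[C:1](=O)[O:6]1`

`CC(C)[C:4](C)=[C:1]=O.C[CH:7]=[O:6]>>CC(C)[C@@:4]1(C)[C:1](=O)[O:6][C@H:7]1C`

Each of the two reactions drawn here, read from left to right, is a [2+2] cycloaddition of a ketene with a carbonyl compound to a beta-lactone.

The single change between the two structures is the group on C7: an ethyl group in the ethyl member, a methyl group in the methyl member. The carbonyl compound is propanal in the ethyl member and acetaldehyde in the methyl member; in each, C7 bears one hydrogen and is double-bonded to O6. The ketene is the same molecule in both members: C4 carries a methyl group and an isopropyl group and is double-bonded to C1, and C1 is double-bonded to its own oxygen. In both members two bonds form, C4-C7 and C1-O6. C4-C1 drops to a single bond, and C7-O6 drops to a single bond. The varied group stands directly on a reacting atom: C7 is one end of the new bond C4-C7. Each product is a beta-lactone, a four-membered ring with one oxygen atom in it. The ring runs C1, C4, C7, O6; C1 keeps its outer oxygen as the lactone carbonyl group, and C4 and C7 keep their substituents.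

The energies in both media rest on the geometries optimised in the gas phase; the barriers are given in electronic energy, all of them at B3LYP-D3(BJ)/def2-SVP; a barrier means, for both members, the height above the separated molecules; two barriers that lie 1.0 kcal/mol or less apart count as too close to call.

The ethyl member's barrier stands at 23.4 kcal/mol and the methyl member's at 22.3 kcal/mol in the gas phase; between the two lies a gap of 1.1 kcal/mol, the methyl member being the lower.

In a conductor-like polarizable continuum model of acetonitrile one finds a barrier of 23.3 kcal/mol for the ethyl member and of 23.2 kcal/mol for the methyl member; the gap, 0.1 kcal/mol, is too close to call.

From the gas phase to the conductor-like model of acetonitrile the ethyl member's barrier moves by -0.1 kcal/mol and the methyl member's by +0.9 kcal/mol; the methyl member's barrier less the ethyl member's makes a gap of -1.1 kcal/mol before the change and of -0.1 kcal/mol after, a move of 1.0 kcal/mol.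

Among 455 counted pairs that 355 reactions of the class form, by size, the median move is 0.9 kcal/mol for a barrier and 0.7 kcal/mol for a gap, and eight gaps of ten move by 1.5 kcal/mol or less; among the 332 pairs with a called gap in the gas phase the order is the same in the conductor-like model of acetonitrile for 306, the other way round for 5 and too close to call for 21; the count takes in this pair too.

If a further pair of this class is in question, the gap in the gas phase carries over to the conductor-like model of acetonitrile as it is, within 1.5 kcal/mol in eight cases of ten; a barrier by itself moves by 0.9 kcal/mol in the median, more than a gap (0.7 kcal/mol) but less than twice as far; these numbers are on the change of medium alone, not on how true the continuum model is.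

This pair's own move of the gap, 1.0 kcal/mol, lies within the 1.5 kcal/mol that covers eight cases of ten; the methyl member has the lower barrier in the gas phase; in the conductor-like model of acetonitrile the two are too close to call.

How often such an estimate holds was counted on some computed cases of the class; for further cases it may hold less often.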